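What can be read off the drawing before any energy is asked for? In `C/[CH:4]=[CH:6]/[CH2:3][O:9][c:8]1cc[c:5](CO)[cH:10][cH:7]1` the oxygen O9 links the ring carbon C8 to the methylene C3. C3 is joined to C6, and C6 to C4, which bears a methyl group. C7 is the ring carbon next to C8 and carries a hydrogen. C5, opposite C8 in the ring, bears the hydroxymethyl group. On the way to `C[C@@H:4]([CH:6]=[CH2:3])[C@H:7]1[C:8](=[O:9])C=C[C:5](CO)=[CH:10]1` C7-C4 forms and O9-C3 breaks, while C8-O9 rises to a double bond, C3-C6 rises to a double bond and C4-C6 drops to a single bond. At the saddle point six of the labelled atoms form a ring of boat shape.

How high should the climb be? The forecaster reasoned that a boat would pay a penalty against a chair through eclipsing and poorer overlap at the ends. It reasoned that the methyl group on C4 would press on the ring face. The forecaster thought that the partial loss of the ring's cyclic conjugation would add to the cost. For the reaction energy the forecaster argued that the new carbonyl and the new carbon-carbon bond would be largely offset by that same loss, and that the shift of the alkene to a terminal position would cost something further. The forecaster concluded that the product should still lie below the reactant.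

What must be fixed before a number means anything? The convention: barriers are counted from the reactant at its lowest located minimum; unless something else is named they are given in electronic energy, in the gas phase, at ωB97M-V/def2-TZVP//B3LYP-D3(BJ)/def2-SVP. For this saddle point the calculation gives a 43.0 kcal/mol barrier in electronic energy above the reactant at its lowest located minimum at ωB97M-V/def2-TZVP//B3LYP-D3(BJ)/def2-SVP in the gas phase. The blind forecast of 36.0 kcal/mol for the barrier in electronic energy above the reactant at its lowest located minimum at ωB97M-V/def2-TZVP//B3LYP-D3(BJ)/def2-SVP in the gas phase lies 7.0 kcal/mol under the calculated value. On the two sides of the step, the blind forecast of -4.0 kcal/mol for the reaction energy in electronic energy between the separate, relaxed molecules of the two sides at ωB97M-V/def2-TZVP//B3LYP-D3(BJ)/def2-SVP in the gas phase lies 14.1 kcal/mol under the calculated value.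

How does the number depend on the level, with the geometries unchanged? Set side by side, keeping the structures of the saddle point and of the minima on both sides as B3LYP-D3(BJ)/def2-SVP gave them, the barrier in electronic energy above the reactant at its lowest located minimum in the gas phase is 36.2 kcal/mol at B3LYP-D3(BJ)/def2-SVP, 35.1 kcal/mol at B3LYP-D3(BJ)/6-31G(d), 38.5 kcal/mol at PBE0-D3(BJ)/def2-TZVP, 44.8 kcal/mol at ωB97X-D/def2-SVP and 43.0 kcal/mol at ωB97M-V/def2-TZVP. Against the level of the geometry, going from B3LYP-D3(BJ)/def2-SVP to B3LYP-D3(BJ)/6-31G(d)//B3LYP-D3(BJ)/def2-SVP, in electronic energy in the gas phase, lowers the barrier, counted from the reactant at its lowest located minimum, by 1.2 kcal/mol. Next, going from B3LYP-D3(BJ)/def2-SVP to PBE0-D3(BJ)/def2-TZVP//B3LYP-D3(BJ)/def2-SVP, in electronic energy in the gas phase, raises the barrier, counted from the reactant at its lowest located minimum, by 2.3 kcal/mol. Finally, going from B3LYP-D3(BJ)/def2-SVP to ωB97X-D/def2-SVP//B3LYP-D3(BJ)/def2-SVP, in electronic energy in the gas phase, raises the barrier, counted from the reactant at its lowest located minimum, by 8.6 kcal/mol.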